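A: What barrier stands between the two sides of this step: `c1cc([C@]23CN(CC3)Cc3c([c:3]c(cc3)OC[CH:8]=[CH2:4])CN2C)ccc1>>C1[C@]2(c3ccccc3)CCN1Cc1c([c:3]3c(cc1)OC[C@@H:8]3[CH2:4])CN2C`?

B: What kind of step is it?

A: What happens here is an attack of an aryl radical on an allyl group that makes a five-membered ring.

B: Read me the atoms. Which carbon carries the radical?

A: C3, a carbon of the benzene ring. One of its ring neighbours bears the oxygen of the allyl ether. The other bears a methylene group bound to the methylated nitrogen. From the oxygen, the chain runs through a methylene group to C8, and C8 is doubly bonded to the terminal carbon C4.

B: Which bonds change?

A: C8-C3 forms, and C4-C8 turns into a single bond. In the product, the oxygen belongs to a new five-membered ring. C4 there is a methylene end carrying the radical.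

B: How close are C3 and C8 at the saddle, and what has happened to the double bond there?

A: The optimised structure shows a C8-C3 separation of 2.29 Å at the saddle point, against C8-C3 measuring 1.54 Å at the product end of the path.

B: And C4-C8?

A: The calculation finds a C4-C8 distance of 1.32 Å at the path's reactant end, then C4-C8 measuring 1.35 Å at the saddle, then C4-C8 measuring 1.48 Å at the end of the path.

B: How high is the climb, then?

A: For the energies, the measure is gas-phase free energy (298 K and 1 atm, low modes treated after Grimme), from the path's first minimum. OrbMol v2 (a neural network potential) provided both energies and geometries. The computation shows a 2.9 kcal/mol barrier. The barrier belongs to a single starting conformer.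

B: And where does the step finish?

A: Computed for this step is a -28.0 kcal/mol reaction energy, from start to end of the path. The potential imitates ωB97M-V/def2-TZVPD.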